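A methyl group and a formyl group sit on one carbon of a cyclopropane ring, and a second methyl group sits on a neighbouring ring carbon: `C[CH:8]1[CH2:3][C:2]1(C)[CH:6]=O>>C/[CH:8]=[C:2](/C)[CH2:3][CH:6]=O`.

The steps of its class are taken from two public data sets and computed anew: those in which the same pattern of bonds between the same elements forms, breaks and changes in order.

What does the reactant hold at each labelled atom? Its three-membered ring consists of C2, C3 and C8. C2 bears a methyl group and the formyl carbon C6, and it has no hydrogen. C8 bears a methyl group and one hydrogen. C3 is the methylene carbon of the ring, with two hydrogens. C6 bears the carbonyl oxygen and one hydrogen.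

Which bonds are lost? The two arms of the change start from the ring. C2-C6 breaks, and the formyl group parts from the ring carbon that carried it. C8-C3 breaks as well, and this opens the ring. The third ring bond, between C2 and C3, stands on both sides of the arrow.

Which atoms stay as they are? The carbon-oxygen double bond of the formyl group is drawn on both sides, and each hydrogen stays on its carbon. Both methyl groups also stay on the atoms that carried them in the reactant.

What is new in the product? C3-C6 forms: the formyl group now stands on C3, the carbon that was the ring's methylene. C2-C8 rises to a double bond. The product is an open-chain aldehyde in which C3 links that double bond to the formyl group.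

The geometries come from B3LYP-D3(BJ)/def2-SVP; the barriers, electronic energies in the gas phase, count from the minimum at the reactant end of the path.

75.8 kcal/mol at M06-2X/def2-TZVP, 75.7 kcal/mol at ωB97M-V/def2-TZVP: this step's barrier moves by -0.1 kcal/mol between the two.

Its class, 413 steps computed alike, has a median of +0.6 kcal/mol for that change, with eight of ten from -0.9 kcal/mol to +1.7 kcal/mol: this step lies inside that span.

Add the class's median to a barrier at M06-2X/def2-TZVP: in eight of ten or more of these steps the sum lay within 1.5 kcal/mol of the barrier at ωB97M-V/def2-TZVP; on a next step of the class allow for as much.

This step's own sum, 76.4 kcal/mol, misses its barrier at ωB97M-V/def2-TZVP by 0.7 kcal/mol: within the allowance; taken as it is, the barrier at M06-2X/def2-TZVP misses that at ωB97M-V/def2-TZVP by 0.1 kcal/mol; this step is one of the 413 steps counted.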